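`[CH:8]#[N+:3][O-:7].CC[CH:5]=[S:2]>>CC[C@@H:5]1[O:7][N:3]=[CH:8][S:2]1`

`FC(F)(F)[C:8]#[N+:3][O-:7].CC[CH:5]=[S:2]>>CC[C@@H:5]1[O:7][N:3]=[C:8](C(F)(F)F)[S:2]1`

The pair shown is made of two reactions of a single class: from left to right as drawn, a 1,3-dipolar cycloaddition of a nitrile oxide to a thiocarbonyl group each time.

The hydrogen member and the trifluoromethyl member start from one and the same thiocarbonyl partner, a three-carbon chain whose end carbon C5 carries a double bond to the sulfur S2, and each ends in a five-membered ring. On the left-hand side of each reaction stand two separate molecules: that partner and a nitrile oxide, a chain of C8, N3 and O7 with a plus charge on N3 and a minus charge on O7. On the right-hand side stands one molecule, the ring, which runs from C5 through O7, N3, C8 and S2 back to C5 and carries no formal charges. C5 is now a stereocentre, drawn the same way in both members. The right-hand side has two new bonds, C8-S2 and O7-C5. No bond is gone entirely: S2-C5 drops to a single bond, and C8-N3 drops to a double bond. The one group that changes from member to member is the substituent on C8: a hydrogen atom in the hydrogen member, a trifluoromethyl group in the trifluoromethyl member. On both sides that group sits directly on C8, an atom whose bonds change. On the left C8 is bonded to that group and N3, on the right to that group, N3 and S2.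

For both members the reaction energy is taken between the separate, relaxed molecules of the two sides, right-hand side less left-hand side; which member has the lower, that is the more negative, reaction energy is said only for differences above 1.0 kcal/mol; the four reaction energies are electronic energies, computed at B3LYP-D3(BJ)/def2-SVP; the same structures, those optimised in the gas phase, are used in both media.

Taken in the gas phase, the reaction energy is -43.0 kcal/mol in the hydrogen member's case and -46.5 kcal/mol in the trifluoromethyl member's: the trifluoromethyl member is lower in reaction energy by 3.5 kcal/mol.

In a conductor-like polarizable continuum model of toluene the reaction energy of the hydrogen member is -42.1 kcal/mol and that of the trifluoromethyl member -46.2 kcal/mol, so that the trifluoromethyl member lies 4.1 kcal/mol lower.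

The difference, the trifluoromethyl member's reaction energy less the hydrogen member's, is itself a reaction energy: that of a formal exchange, the trifluoromethyl member's reaction run forwards and the hydrogen member's run backwards.

The hydrogen member's reaction energy shifts by +0.9 kcal/mol between the gas phase and the conductor-like model of toluene; the trifluoromethyl member's shifts by +0.3 kcal/mol; the difference reads -3.5 kcal/mol in the gas phase and -4.1 kcal/mol in the conductor-like model of toluene and so changes by 0.6 kcal/mol.

Within the class (83 counted pairs from 59 reactions), signs aside, the median is 1.0 kcal/mol for a reaction energy's shift and 0.1 kcal/mol for a difference's change, and 0.5 kcal/mol bounds the change in eight pairs out of ten; ranking is possible in the gas phase for 55 pairs: in the conductor-like model of toluene the ranking comes out the same in 53, opposite in none, too close to call in 2; this pair is part of that count.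

If a further pair from the class is to be judged, the difference in the conductor-like model of toluene can be put equal to the one in the gas phase, a rule that is off by 0.5 kcal/mol or less eight times out of ten; in 53 of the 55 ranked pairs the lower member stays the same; single reaction energies are shifted at least twice as much, 1.0 kcal/mol against 0.1 kcal/mol in the median; the counts compare one setting with the other and give no verdict on the continuum model.

Held against that rule, this pair's difference changes by 0.6 kcal/mol, outside the rule's 0.5 kcal/mol; the trifluoromethyl member stays the lower member, in the gas phase and in the conductor-like model of toluene.

How often such an estimate holds was counted on some computed cases of the class; for further cases it may hold less often.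

On the same geometries the more reliable ωB97M-V/def2-TZVP gives gas-phase reaction energies of -49.1 kcal/mol for the hydrogen member and -54.4 kcal/mol for the trifluoromethyl member.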